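The bond that turns in this discussion joins a five-membered aromatic ring to a six-membered one, and each case places a heteroatom in the five-membered ring beside that bond. In `c1(O)ccc2c(c1)[o:3][c:5]([c:2]2[CH:7]=O)-[c:4]1[c:8](c2c(OC(C)(C)C=C2)c[cH:6]1)O`, molecule A, C5-C4 links the furan ring of a benzofuran unit to a benzene ring, which is itself fused to an oxygen-containing six-membered ring with a pair of methyl groups on one carbon. In `c1(/C(=N/[H])N2CCCC2)ccc(N[C:12](=[O:18])[c:10]2[cH:15]c([n:13][n:17]2-[c:16]2[cH:19]c3c(c[c:9]2[C:14](=[O:11])O)cccc3)C)cc1`, molecule B, N17-C16 links a pyrazole ring to a naphthalene unit. In each the step is a turn around the bond between two aromatic rings, by way of the flat form. The difference at the axis lies on the five-membered side: molecule A attaches through the carbon C5, with O3 as its ring neighbour, while molecule B attaches through the nitrogen N17, with the nitrogen N13 as its ring neighbour. The structures and energies come from OrbMol v2 (a neural network potential). Of the four atoms beside the axis of molecule A, C8 bears a hydroxy group, C6 bears a hydrogen, C2 bears an acyl carbon and O3 is bare. Going through the plane brings C2 of molecule A past C6 and O3 past C8. The twist of one ring against the other of molecule A reads 0° in the transition structure, against about 40° in the first minimum and about 40° in the second minimum. Where C2 of molecule A passes C6, the nearest approach is H7···H6 at 1.77 Å. Gas-phase electronic energy is meant, measured from the first minimum. The path crests at a saddle point 3.6 kcal/mol above the start for molecule A. The end of molecule A lies at 0.1 kcal/mol against the start, which counts as level. The potential was built to copy ωB97M-V in def2-TZVPD. The second drawing extends from C12 through an amide link to a benzene ring, which bears an amidine carbon attached to a pyrrolidine ring. Around N17-C16 of molecule B, C9 bears an acyl carbon, C19 bears a hydrogen, C10 bears an acyl carbon and N13 is bare. At the transition state C10 of molecule B faces C19 and N13 faces C9. The angle between the two ring planes of molecule B reads 3° at the saddle point, against about 65° in the first minimum and about 70° in the second minimum. The dihedral angle C10-N17-C16-C9 of molecule B measures 176° at the saddle point. Where C10 of molecule B passes C19, O18···H19 closes to 2.20 Å in the transition state. Where N13 of molecule B passes C9, the nearest approach is N13···C14 at 2.54 Å. The angle N13-N17-C16 of molecule B moves from 118° through 117° at the saddle point to 118°. A turn about C10-C12 of molecule B comes with the motion, and the group joined through C9-C14 of molecule B turns as well. End minus start of molecule B is 0.9 kcal/mol, too little to call one the lower. The path requires a climb of 8.9 kcal/mol to the saddle point for molecule B. A single starting conformer stands behind each barrier. Each path carries one ring edge past the other on either side of the axis. A single saddle point was computed per molecule, and more may exist. The comparison that follows rests on these two paths. From molecule A to molecule B the barrier goes up by 5.3 kcal/mol. Away from the axis, molecule A carries its fused oxygen ring and a hydroxy group on the benzofuran unit, whereas molecule B carries its amide chain and amidine. The molecules differ in more than the groups next to the axis.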